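Let us begin with what the forecaster could see, and what it could not: it had the two structures, the bonds that change, the level and the medium, and it had no number from the calculation. We put the step on the board: `C=CC[N+:2](=[CH2:6])[O-:8].C[C:5](C1CC1)=[CH2:1]>>C=CC[N:2]1[CH2:6][C@@:5](C)(C2CC2)[CH2:1][O:8]1`. The step drawn here, read from left to right, is a 1,3-dipolar cycloaddition of a nitrone to an alkene. Partner A is `C=CC[N+:2](=[CH2:6])[O-:8]`, which bears N2, C6 and O8, and partner B is `[CH2:1]=[C:5](C)C1CC1`, which bears C1 and C5.

Let us read the drawing slowly before anyone reasons from it. In partner A the carbon C6 carries two hydrogens and is double-bonded to N2, and N2 also carries O8 and an allyl group. In partner B the end C1 is a bare methylene, while C5 carries a methyl group and a cyclopropyl group. C6-C5 forms and O8-C1 forms, so a ring of five atoms closes, with N2, C6, C5, C1 and O8 in it. C6-N2 drops to a single bond, and C5-C1 drops to a single bond.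

Now the forecast. It reasoned that C6 would have to approach a carbon flanked by two substituents, while the oxygen would meet an exposed methylene at C1. The forecaster judged that the carbon-carbon bond would be the difficult one. It expected C6-C5 to be still long at the saddle point, and it expected O8-C1 to be the shorter of the two. The forecaster reasoned that the cost of bonding to the disubstituted carbon should push the barrier up. The forecaster concluded that neither bond would be close to its final length, and it concluded that the transition state would be central.

We turn to the calculation and take the saddle point itself. The optimised structure has a single imaginary frequency of 417i cm-1, and the path runs in one stage. Let us start with the carbon-carbon bond, where the saddle point has a C6-C5 distance of 2.12 Å at the transition state. The forecast of 2.38 Å for C6-C5 is 0.26 Å longer than the calculated value. At the other end of the path the same pair of atoms shows a C6-C5 distance of 1.54 Å at the product end of the path. Now the carbon-oxygen bond, where the saddle point has an O8-C1 distance of 2.09 Å at the transition state. The forecast of 2.05 Å for O8-C1 is 0.04 Å shorter than the calculated value and counts as a hit. The other end of the path gives an O8-C1 distance of 1.41 Å at the product end of the path. How does the motion over the saddle divide between these two? Of the stretching of the two forming bonds in the imaginary mode, C6-C5 makes up 58%.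

Lengths alone leave us short of the whole story, so we add a second yardstick: the bond orders are of Wiberg's kind, in the IAO basis and the charges are IAO charges, at B3LYP-D3(BJ)/def2-SVP. On the two bonds being made, the saddle point shows a bond order of 0.43 for C6-C5 at the transition state and a bond order of 0.39 for O8-C1. The bonds that the partners bring along stand at a bond order of 1.33 for C6-N2, a bond order of 1.44 for C5-C1 and a bond order of 1.21 for N2-O8. Turning those orders into progress along the path, C6-C5 has made 44% of its change in bond order, and O8-C1 has made 40% of its change in bond order. The calculation also assigns a synchronicity of 0.95 at the transition state. On average the two forming bonds stand at 42% of their change in bond order at the transition state. The blind forecast that the transition state would be central holds: this is a central transition state.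

Let us look at the two atoms of the carbon-oxygen bond as well. At oxygen we write O8 with a charge of -0.50 e at the reactant end of the path beside O8 with a charge of -0.43 e at the transition state. At the methylene end we write C1 with a charge of -0.31 e at the reactant end of the path beside C1 with a charge of -0.22 e at the transition state.

Now for the energies. What follows is electronic energy at M06-2X/def2-TZVP on geometries from B3LYP-D3(BJ)/def2-SVP in the gas phase, with each barrier counted from the complex of the two partners, wherever nothing else is named. The path computed for this step runs through the endo saddle point. For the frontier orbitals we write the HOMO of partner B at -6.6 eV at B3LYP-D3(BJ)/def2-SVP and the LUMO of partner A at -0.8 eV at B3LYP-D3(BJ)/def2-SVP. The gap from the HOMO of partner B to the LUMO of partner A at B3LYP-D3(BJ)/def2-SVP, 5.8 eV, is smaller than the gap from the HOMO of partner A to the LUMO of partner B at B3LYP-D3(BJ)/def2-SVP, 6.6 eV. Next we ask what it costs to bring each partner into shape. The electronic distortion energy of partner A at B3LYP-D3(BJ)/def2-SVP in the gas phase, 15.9 kcal/mol, is larger than that of partner B, 12.3 kcal/mol. The 15.9 kcal/mol of electronic energy to distort partner A, the 12.3 kcal/mol of electronic energy to distort partner B and the electronic interaction energy of -16.5 kcal/mol between them add up to the barrier of 11.7 kcal/mol in electronic energy above the separated molecules at B3LYP-D3(BJ)/def2-SVP in the gas phase.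

Two energies remain, and we go back to the higher level for them. The step as a whole carries a -25.8 kcal/mol reaction energy at M06-2X/def2-TZVP//B3LYP-D3(BJ)/def2-SVP in the gas phase, in electronic energy, between the minima at the two ends of the path. The climb to the saddle point comes to a barrier of 22.5 kcal/mol at M06-2X/def2-TZVP//B3LYP-D3(BJ)/def2-SVP in the gas phase, in electronic energy, above the complex of the two partners. The blind forecast of 16.5 kcal/mol for the barrier in electronic energy above the complex of the two partners at M06-2X/def2-TZVP//B3LYP-D3(BJ)/def2-SVP in the gas phase lies 6.0 kcal/mol under the calculated value.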